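In `F/[CH:5]=[CH:6]/[CH:1]=[CH2:3]` a fluorine atom stands on C5, at one end of a chain of four carbons, and the other end, C3, is a methylene end. The double bonds are C6-C5 and C3-C1, and the single bond C1-C6 joins them. In `Fc1ccc(C[CH:8]=[O:9])cc1` the carbonyl carbon C8 carries one hydrogen and a methylene group, which links it to a benzene ring with a fluorine atom opposite that link. O9 is the carbonyl oxygen.

The step as drawn is `F/[CH:5]=[CH:6]/[CH:1]=[CH2:3].Fc1ccc(C[CH:8]=[O:9])cc1>>Fc1ccc(C[C@H:8]2[CH2:3][CH:1]=[CH:6][C@H:5](F)[O:9]2)cc1`. As drawn, from left to right, this step is a hetero-Diels-Alder reaction of a diene with a heterodienophile. Two bonds form, C3-C8 and C5-O9. C8-O9 drops to a single bond, C3-C1 drops to a single bond, C6-C5 drops to a single bond, and C1-C6 rises to a double bond. The drawn product has a six-membered ring of O9, C5, C6, C1, C3 and C8.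

At the saddle point, the exo one, the reacting atoms form a ring of six atoms. This saddle point and the minima on both sides were optimised at B3LYP-D3(BJ)/def2-SVP, and every other level is a single point on those geometries. How high is the barrier at the geometry's own level, and how far does the number shift at each of the others? The level is B3LYP-D3(BJ)/def2-SVP in the gas phase, the energies are given in electronic energy and a barrier is counted from the separated molecules, unless something else is named.

The first of the other levels differs from the geometry's own in its basis set. From B3LYP-D3(BJ)/def2-SVP to B3LYP-D3(BJ)/6-31G(d)//B3LYP-D3(BJ)/def2-SVP the barrier, counted from the separated molecules, moves by 0.7 kcal/mol: the two values count as about the same; both barriers are in electronic energy in the gas phase. The second keeps that basis set and has another functional. From B3LYP-D3(BJ)/def2-SVP to M06-2X/6-31G(d)//B3LYP-D3(BJ)/def2-SVP the barrier, counted from the separated molecules, rises by 1.8 kcal/mol; both barriers are in electronic energy in the gas phase. The third has the basis set of the geometry's own level, with a third functional. From B3LYP-D3(BJ)/def2-SVP to PBE0-D3(BJ)/def2-SVP//B3LYP-D3(BJ)/def2-SVP the barrier, counted from the separated molecules, falls by 2.0 kcal/mol; both barriers are in electronic energy in the gas phase.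

Now the barriers themselves. Keeping the structures of the saddle point and of the minima on both sides as B3LYP-D3(BJ)/def2-SVP gave them, the barrier in electronic energy above the separated molecules in the gas phase is 14.9 kcal/mol at B3LYP-D3(BJ)/def2-SVP, 14.2 kcal/mol at B3LYP-D3(BJ)/6-31G(d), 16.7 kcal/mol at M06-2X/6-31G(d) and 12.9 kcal/mol at PBE0-D3(BJ)/def2-SVP.

What energy separates the two sides of the step, level by level? The step carries a reaction energy of -36.3 kcal/mol between the separate, relaxed molecules of the two sides, in electronic energy at B3LYP-D3(BJ)/def2-SVP in the gas phase. Next stands a reaction energy of -36.1 kcal/mol between the separate, relaxed molecules of the two sides, in electronic energy at B3LYP-D3(BJ)/6-31G(d)//B3LYP-D3(BJ)/def2-SVP in the gas phase. Then comes a reaction energy of -43.0 kcal/mol between the separate, relaxed molecules of the two sides, in electronic energy at M06-2X/6-31G(d)//B3LYP-D3(BJ)/def2-SVP in the gas phase. The series closes with a reaction energy of -44.6 kcal/mol between the separate, relaxed molecules of the two sides, in electronic energy at PBE0-D3(BJ)/def2-SVP//B3LYP-D3(BJ)/def2-SVP in the gas phase.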